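`C[C@@:5]12[C:2](=O)C[C@@H:7]1[NH:1]2`

C7-C2 has to be made, C5-C2 and N1-C7 have to be broken: what does that ask of `C[C@@:5]12[C:2](=O)C[C@@H:7]1[NH:1]2>>[H]/[N:1]=[C:5](/C)[C@H:7]1C[C:2]1=O`, and what becomes of its barrier between two kinds of calculation?

A carbon-carbon bond forms, a carbon-carbon bond breaks, a carbon-nitrogen bond breaks and a carbon-nitrogen single bond becomes a double bond: this step and the other members of its class, steps that start from one molecule, taken from two public data sets and computed anew, share this pattern of bonds. For the class it counts which bonds change and which of them share an atom, nothing else in the molecule; no member has more than 10 non-hydrogen atoms.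

Start with the reactant, a bicyclic molecule of five ring atoms. A three-membered ring of N1, C5 and C7 shares C5 and C7 with a four-membered ring of C5, C2, a methylene carbon and C7. C2 is a ketone carbon, double-bonded to oxygen and tied to C5 on one side and to the methylene carbon on the other. C5 carries a methyl group, C7 carries one hydrogen and the methylene carbon, and N1 carries one hydrogen. As C5-C2 breaks, the ketone carbon parts from the methyl-bearing carbon, and the new bond C7-C2 attaches it to C7. N1-C7 breaks, and C5-N1 rises to a double bond. The product has one ring, a three-membered ketone ring of C2, C7 and the methylene carbon. C7 now bears the open imine carbon C5, which holds the methyl group and the imine nitrogen N1 with its N-H bond.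

Gas phase, electronic energies, barriers from the minimum at the reactant end of the path; the geometries come from B3LYP-D3(BJ)/def2-SVP. This step's barrier reads 81.1 kcal/mol at B3LYP-D3(BJ)/def2-SVP and 85.9 kcal/mol at ωB97M-V/def2-TZVP, a move by +4.8 kcal/mol. Over 162 steps of the class, computed alike, that change has a median of +2.0 kcal/mol; its middle eight tenths run from -2.4 kcal/mol to +4.5 kcal/mol: this step lies over the upper end of that span. Here the allowance outweighs the class's median move, +2.0 kcal/mol; for a next step of this class computed alike, add the class's median to its barrier at B3LYP-D3(BJ)/def2-SVP and allow 4.4 kcal/mol either way for the barrier at ωB97M-V/def2-TZVP: eight of ten or more of the counted steps lay inside. With nothing added this step's barriers at B3LYP-D3(BJ)/def2-SVP and at ωB97M-V/def2-TZVP lie 4.8 kcal/mol apart; once the median is added the distance is 2.8 kcal/mol (the sum: 83.1 kcal/mol): within the allowance; the allowance is the greater distance from the median to an end of the span, so a step past the end nearer the median may still lie within it. This step is itself among the 162 steps counted.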